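I start with the drawn structures: `Nc1nc(c2[N:6]=[C:8](Cc2n1)[CH2:2]c1ccccc1)O.O=C1c2ccccc2C(=O)[N:4]1[O:3]>>c12c(C[C:8](=[N:6]2)[CH:2]c2ccccc2)nc(N)nc1O.c1cccc2C(=O)[N:4](C(c12)=O)[OH:3]`

On the left stand the substrate and the phthalimide oxyl. The substrate has a pyrimidine ring with an amino group and a hydroxy group. That ring is fused to a five-membered ring holding the double bond between C8 and N6. C8 carries C2, and C2 is bonded to a phenyl ring and to H2. The phthalimide oxyl has its oxygen O3 on the imide nitrogen N4, and N4 stands between two carbonyl groups. Now the right side. C2 has lost H2 and carries an unpaired electron. O3 bears the former H2. So C2-H2 breaks and H2-O3 forms. I commit to that reading.

This is a hydrogen atom transfer to the phthalimide N-oxyl radical.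

Before any number, I go through the forecast. The forecaster had the structures, the changing bonds, the method and the questions, and no number.

The forecaster reasoned that the radical on C2 would be stabilised twice. One source should be delocalisation into the phenyl ring. The other should run through the double bond of C8 and N6 into the fused pyrimidine ring. The forecaster concluded that the C2-H2 bond would be considerably weaker than an ordinary one beside a phenyl ring. The forecaster argued that the oxygen-hydrogen bond made at O3 would be fairly strong. The forecaster thought that the electrophilic oxyl oxygen should gain some favourable polar character from the substrate. Against this, alignment of the breaking bond with the neighbouring pi systems should cost something. Stabilisation lost from the partners' contact should also raise the barrier. The forecaster judged that the extra activation would still put this barrier under that of a simple abstraction beside a phenyl ring.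

Next, the geometry. The transition state should be slightly early, the forecaster expected. The forecaster reasoned that oxygen-hydrogen bonds would be intrinsically shorter than carbon-hydrogen bonds. The forecaster concluded that the two partial bonds would come out nearly equal, at one shared length.

Now I need energies. Barriers are counted from the partners' complex, as gas-phase electronic energy. The source of energies and geometries is OrbMol v2, a neural network potential. The potential was built to copy ωB97M-V with def2-TZVPD. Every electronic energy includes a correction from a small network trained on related steps at the potential's target DFT level.

I take the overall balance of the step. The calculation reports an energy change of -4.2 kcal/mol between the minima at either end, where the products lie together as one complex.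

How high is the step? The calculation arrives at an activation barrier of 20.9 kcal/mol. The blind forecast of 9.0 kcal/mol for the barrier lies 11.9 kcal/mol under the calculated value. Only one starting conformer and arrangement of the partners was followed.

I move to the bonds around the reacting centre. The link between the two carbons shows C8-C2 at 1.50 Å at the start of the path, C8-C2 measuring 1.46 Å at the saddle and C8-C2 measuring 1.39 Å at the product end of the path. The imine unit shows a C8-N6 length of 1.28 Å at the path's start, C8-N6 measuring 1.30 Å at the transition state and C8-N6 measuring 1.34 Å at the product end of the path. On the oxyl side I read N4-O3 measuring 1.25 Å at the path's start, N4-O3 measuring 1.31 Å in the transition state and N4-O3 measuring 1.36 Å in the path's last minimum.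

Now the hydrogen itself. I note two reference values, C2-H2 measuring 1.09 Å at the reactant end of the path and H2-O3 measuring 0.98 Å at the path's product end.

The optimised saddle point comes next, oxygen side and then carbon side. It has H2-O3 measuring 1.28 Å in the transition state. The forecast of 1.27 Å for H2-O3 is 0.01 Å shorter than the calculated value. On the carbon side I find C2-H2 measuring 1.29 Å at the saddle. The guess of 1.27 Å for C2-H2 is 0.02 Å shorter than the calculated value. Zero-point energy is not part of the electronic energies, and a hydrogen moves in this step.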